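Let us put the nitro reaction on the board: `CC(=O)/[CH:4]=[N+:8](\C)[CH2-:7].O=[N+]([O-])[CH:1]=[CH2:9]>>CC(=O)[C@@H:4]1[N:8](C)[CH2:7][C@H:1]([N+](=O)[O-])[CH2:9]1`. The dipole `[CH2-:7]/[N+:8](C)=[CH:4]/C(C)=O` carries an acetyl group on C4 and a bare methylene end at C7, with N8 between them and a methyl group on N8. Its partner `[CH2:9]=[CH:1][N+](=O)[O-]` brings the alkene carbons C1 and C9, and the nitro group sits on C1. C4-C9 forms, C7-C1 forms, and C9-C1 and C4-N8 each drop to a single bond. The product `CC(=O)[C@H:4]1[CH2:9][C@@H:1]([N+](=O)[O-])[CH2:7][N:8]1C` holds a five-membered ring. For the second reaction we keep the dipole and take `[CH2:9]=[CH:1]C` as the alkene. The one change is the group on C1: nitro in one member, methyl in the other. C1 gains a bond, and the change sits directly on that reacting atom.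

What can we say before any energy is on the board? The forecaster reasoned that the methyl group is a weak donor and that the dipole, with its acetyl group, has little need of one. The forecaster expected the nitro group to pull the alkene's lowest empty orbital far down and to narrow the gap to the dipole's filled orbital. A nitro group on C1 should also stabilise negative charge at that carbon. The forecaster concluded that the nitro member would have the lower barrier, and it judged how wide the gap between the two barriers would be.

The setting, unless another is named: electronic energy, ωB97M-V/def2-TZVP//B3LYP-D3(BJ)/def2-SVP, the gas phase, with a barrier measured from the separated molecules. On the order of the two members, the blind forecast that the nitro member would have the lower barrier holds: the barrier in electronic energy above the separated molecules at ωB97M-V/def2-TZVP//B3LYP-D3(BJ)/def2-SVP in the gas phase for the methyl member, 5.8 kcal/mol, is higher than that for the nitro member, -5.1 kcal/mol. The blind forecast of 6.0 kcal/mol for the gap by which the nitro member would lie below the other, both barriers taken in electronic energy above the separated molecules at ωB97M-V/def2-TZVP//B3LYP-D3(BJ)/def2-SVP in the gas phase, came out 4.9 kcal/mol too small. Setting the two members side by side once more, the barrier in electronic energy above the separated molecules at ωB97M-V/def2-TZVP//B3LYP-D3(BJ)/def2-SVP in the gas phase of the nitro member lies 10.9 kcal/mol below that of the methyl member.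

Now we look at the two transition states, and we begin at C1, where the group sits. The bond to ask about is C7-C1. C7-C1 at the transition state of the methyl member, 2.25 Å, is shorter than that bond at the transition state of the nitro member, 2.50 Å. The other new bond joins C9 to C4. C4-C9 at the transition state of the methyl member, 2.46 Å, is longer than that bond at the transition state of the nitro member, 2.27 Å. Within each member we can set the two distances against each other: C7-C1 at the transition state of the methyl member, 2.25 Å, is shorter than C4-C9, 2.46 Å, while C4-C9 at the transition state of the nitro member, 2.27 Å, is shorter than C7-C1, 2.50 Å.

How far have these bonds come? The bond orders are of Wiberg's kind, in the IAO basis, at B3LYP-D3(BJ)/def2-SVP. The mean share of their change in bond order that the two forming bonds have made at the transition state of the methyl member, 30%, is larger than that at the transition state of the nitro member, 22%. The transition state is early in both members. How evenly do the two bonds change? The synchronicity at the transition state of the methyl member, 0.85, is larger than that at the transition state of the nitro member, 0.75. At the far end of the step, with the ring closed, the reaction energy in electronic energy between the separate, relaxed molecules of the two sides at ωB97M-V/def2-TZVP//B3LYP-D3(BJ)/def2-SVP in the gas phase for the nitro member, -64.8 kcal/mol, is lower than that for the methyl member, -60.8 kcal/mol.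

Does the C4-C9 distance go along with the barrier here?

In this pair the lower barrier in electronic energy above the separated molecules at ωB97M-V/def2-TZVP//B3LYP-D3(BJ)/def2-SVP in the gas phase goes with the shorter C4-C9 distance at the transition state.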